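The first structure, `C[CH:5]1[C:9](=O)[N:8]1[C:7](N)=O`, is built on a three-membered ring. Its ring atoms are C5, C9 and N8. C5 carries a methyl group and the hydrogen H5. C9 carries a doubly bonded oxygen. N8 carries, outside the ring, the carbonyl carbon C7, which in turn holds an oxygen and an amino group. Nitrogen N8 thus stands between two carbonyl carbons, one inside the ring and one outside it. With its labels the molecule is written `C[CH:5]1[C:9](=O)[N:8]1[C:7](N)=O`.

Our convention, and no finding, settles which of several like atoms carries a label into the next step; apart from that an atom keeps its label through the whole chain. From the first structure to the last, by the labels: C5-C7 and C9-H5 are there at the end and were not at the start; C5-C9, N8-C7 and C5-H5 were there at the start and are not at the end.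

This balance is taken over the chain as a whole. Which bonds change in which step, what molecule stands at the joint of the two steps, and how high does each saddle point lie?

The first step is taken up now. In step 1 C5-C7 forms and C5-C9 and N8-C7 break. The product is `CC(N=C=O)C(N)=O`, with labels `C[CH:5]([C:7](N)=O)[N:8]=[C:9]=O`. Read off the drawing, the small ring is gone. C7, with its oxygen and its amino group, now sits on C5 as a carboxamide group, beside the methyl group and H5. N8 keeps C5 and C9 as its partners and has no third one. N8-C9 rises to a double bond, and with the oxygen on C9 this makes an isocyanate group, held by C5. At the saddle point the reacting atoms C5, C7, N8 and C9 form a ring of four atoms. What is available for this step are three pictures: reactant, saddle point and product. How high does the middle one lie?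

What is given here are electronic energies, without zero-point or thermal corrections, at B3LYP-D3/TZVP in the gas phase, and a barrier counts from the molecule before its step, optimised on its own. A trained classifier tied each saddle point to its reaction in the RGD1 data set, which reports no path followed from any of them at a DFT level; the energies, at B3LYP-D3/TZVP, are the set's own; bond orders and charges are ours, at B3LYP-D3(BJ)/def2-SVP on its geometries. The data set lists step 2 in the opposite direction: there the side told here as the reactant is listed as the product, and the barrier told here is counted from the data set's own energies of the saddle point and of that side.

For the opening of the ring the calculation gives a barrier of 60.2 kcal/mol for step 1. The step comes with a reaction energy of -32.6 kcal/mol for step 1, and the way back meets a reverse barrier of 92.8 kcal/mol for step 1.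

How far has each changing bond come at this saddle point? Here by bond order is meant the Wiberg bond order in the IAO basis, by charge the IAO charge, at B3LYP-D3(BJ)/def2-SVP on the data set's geometries. The optimised geometry has C5-C7 at 1.84 Å and C5-C9 at 1.53 Å and N8-C7 at 1.79 Å at the saddle point of step 1. The bond that C7 acquires shows a bond order of 0.47 for C5-C7, and the bond that C7 gives up shows a bond order of 0.46 for N8-C7. The two ring bonds to C9 show a bond order of 0.77 for C5-C9 and a bond order of 1.39 for N8-C9.

The second step takes `C[CH:5]([N:8]=[C:9]=O)[C:7](N)=O` as its reactant. In step 2 C9-H5 forms and C5-H5 breaks. In the reactant H5 sits on C5; in the product it sits on C9, the carbon of the isocyanate group. That product is `C/C(=N/C=O)C(N)=O`, with labels `C/[C:5]([C:7](N)=O)=[N:8]/[CH:9]=O`. C9, with its oxygen and this hydrogen, has become a formyl group on N8. C9-N8 drops to a single bond. C5-N8 rises to a double bond. C5 is left with three partners: the methyl group, the carboxamide carbon C7 and N8. The carboxamide group and the methyl group are drawn alike in reactant and product of this step. At the saddle point the reacting atoms C5, N8, C9 and H5 form a ring of four atoms.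

What does this hydrogen shift cost? Computed for it is a barrier of 80.5 kcal/mol for step 2. Its balance is a reaction energy of 15.7 kcal/mol for step 2, and the way back meets a reverse barrier of 64.9 kcal/mol for step 2. Where does H5 stand between its two carbons in that picture? The geometry has C5-H5 at 1.67 Å and C9-H5 at 1.30 Å at the saddle point of step 2. The two bonds to this hydrogen show a bond order of 0.25 for C5-H5 and a bond order of 0.55 for C9-H5. The two bonds to nitrogen show a bond order of 1.44 for C9-N8 and a bond order of 1.16 for C5-N8.

With the third structure reached, what does the profile look like when the two steps are laid end to end?

The data set computed each step by itself, as a separate entry. Laying them end to end is our doing: one entry's product is the next entry's reactant, and its energies in the two entries agree within 0.05 kcal/mol. Nothing in the numbers says that a molecule would take this road.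

On the common scale one finds the product of step 1 lying 32.6 kcal/mol below the starting molecule. On the two barriers: the largest barrier, 80.5 kcal/mol, is step 2's, and no rise to a later saddle point is larger: judged by electronic energy, step 2 is the slowest step of this chain. The highest point of this chain, the saddle point of step 1, does not belong to its slowest step: the largest barrier is step 2's. For the second saddle point the bookkeeping is this: the saddle point of step 2 lies 47.9 kcal/mol above the starting molecule: the product of step 1 lies 32.6 kcal/mol below the starting molecule, and step 2's barrier of 80.5 kcal/mol comes on top of that. As for the final structure, this chain ends 16.9 kcal/mol below the starting molecule. As for the top of the profile, the highest point of this chain is the saddle point of step 1, 60.2 kcal/mol above the starting molecule.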